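Look at the board: `CO[C:6]([CH:3]=[CH2:5])=[CH2:9].CCOC(=O)[C:4]#[C:2]C(F)(F)F>>CCOC(=O)[C:4]1=[C:2](C(F)(F)F)[CH2:5][CH:3]=[C:6](OC)[CH2:9]1`. What sits on the atoms that react? In the left-hand molecule a chain of four carbons runs C9, C6, C3, C5, with double bonds at C6-C9 and C3-C5. The methoxy group sits on C6, an inner carbon of that chain, and C9 stands right next to it. C5 and C9 are the two methylene ends. In the other molecule C2 and C4 share the triple bond. You find the ester group on C4 and the trifluoromethyl group on C2.

The step drawn here, read from left to right, is a Diels-Alder reaction with an alkyne as the dienophile. Turning an acyl group about its bond to the alkyne carbon can give more than one saddle point, and only one of them is given here, so its barrier is not shown to be the lowest; in a check of twelve reactions of ester and ketone alkynes (b3lyp-d3bj with def2-svp, three starts each, one group turned) two or three were found, the next about as high as the lowest on ten.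

Which bonds have to change? Two bonds form, C5-C2 and C9-C4, and a ring of six carbons closes in the drawn product. C3-C6 rises to a double bond. C5-C3 and C6-C9 each drop to a single bond, and C2-C4 drops to a double bond.

What might you say before any computing? A blind forecaster looked at these structures. From them one would expect the methoxy group on C6 to raise the highest occupied orbital of the diene. The forecaster reasoned that the ester and the trifluoromethyl group would lower the empty orbital of the alkyne. Such a pairing should ease the climb. The forecaster expected the bending of both alkyne substituents to cost energy at the transition state, and it reasoned that this cost would push the barrier up again. And the overall energy change? The forecaster reasoned that two new sigma bonds would more than pay for the pi bonds given up. It expected an alkyne to release more energy than an alkene would. It concluded that the reaction should be strongly downhill.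

Now to the numbers, with one convention in place: unless the sentence names something else, read every energy as electronic energy at ωB97M-V/def2-TZVP on geometries from B3LYP-D3(BJ)/def2-SVP in the gas phase and every barrier as measured from the separated molecules.

How high is the climb, then? The calculation gives a barrier of 14.1 kcal/mol at ωB97M-V/def2-TZVP//B3LYP-D3(BJ)/def2-SVP in the gas phase, in electronic energy, above the separated molecules. The blind forecast of 17.0 kcal/mol for the barrier in electronic energy above the separated molecules at ωB97M-V/def2-TZVP//B3LYP-D3(BJ)/def2-SVP in the gas phase came out 2.9 kcal/mol too high.

What if you keep the structures and change the level? Keeping the structures of the saddle point and of the minima on both sides as B3LYP-D3(BJ)/def2-SVP gave them, the barrier in electronic energy above the separated molecules in the gas phase is 7.4 kcal/mol at B3LYP-D3(BJ)/def2-SVP, 11.1 kcal/mol at B3LYP-D3(BJ)/def2-TZVP, 9.0 kcal/mol at PBE0-D3(BJ)/def2-TZVP, 12.0 kcal/mol at ωB97X-D/def2-SVP and 14.1 kcal/mol at ωB97M-V/def2-TZVP. Each of these can be read against the level that produced the geometries. From B3LYP-D3(BJ)/def2-SVP to B3LYP-D3(BJ)/def2-TZVP//B3LYP-D3(BJ)/def2-SVP the barrier, counted from the separated molecules, rises by 3.7 kcal/mol; both barriers are in electronic energy in the gas phase. Next, from B3LYP-D3(BJ)/def2-SVP to PBE0-D3(BJ)/def2-TZVP//B3LYP-D3(BJ)/def2-SVP the barrier, counted from the separated molecules, rises by 1.6 kcal/mol; both barriers are in electronic energy in the gas phase. Finally, from B3LYP-D3(BJ)/def2-SVP to ωB97X-D/def2-SVP//B3LYP-D3(BJ)/def2-SVP the barrier, counted from the separated molecules, rises by 4.6 kcal/mol; both barriers are in electronic energy in the gas phase.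

Where does the step lead? The step delivers a reaction energy of -64.2 kcal/mol at ωB97M-V/def2-TZVP//B3LYP-D3(BJ)/def2-SVP in the gas phase, in electronic energy, between the minima at the two ends of the path. The path also shows a reaction energy of -64.0 kcal/mol at B3LYP-D3(BJ)/def2-SVP in the gas phase, in electronic energy, between the minima at the two ends of the path. The two sides show a reaction energy of -72.8 kcal/mol at ωB97M-V/def2-TZVP//B3LYP-D3(BJ)/def2-SVP in the gas phase, in electronic energy, between the separate, relaxed molecules of the two sides. The blind forecast of -56.0 kcal/mol for the reaction energy in electronic energy between the separate, relaxed molecules of the two sides at ωB97M-V/def2-TZVP//B3LYP-D3(BJ)/def2-SVP in the gas phase came out 16.8 kcal/mol too high.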